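`C[C:1]#[N+:9][S-:4].C[C:3](C)=[N:5]C1CC1`

C1-N5 and S4-C3 are the two bonds that have to be made in `C[C:1]#[N+:9][S-:4].C[C:3](C)=[N:5]C1CC1>>C[C:1]1=[N:9][S:4][C:3](C)(C)[N:5]1C1CC1`. No bond is drawn as breaking outright: N5-C3 drops to a single bond, and C1-N9 is drawn triple on the left and double on the right. The product carries a five-membered ring.

The step drawn here, read from left to right, is a 1,3-dipolar cycloaddition of a nitrile sulfide to an imine.

How high is the saddle point of this step? Which kind of energy is being quoted, and from which point does the count begin?

The setting, unless another is named: electronic energy, ωB97M-V/def2-TZVP//B3LYP-D3(BJ)/def2-SVP, the gas phase, with a barrier measured from the separated molecules. The calculation finds a barrier that comes to 3.6 kcal/mol above the separated molecules, in electronic energy at ωB97M-V/def2-TZVP//B3LYP-D3(BJ)/def2-SVP in the gas phase.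

What happens once the vibrations enter the count, beginning with their zero-point energy? The step then has a barrier that comes to 4.8 kcal/mol above the separated molecules, in electronic energy with zero-point energy at ωB97M-V/def2-TZVP//B3LYP-D3(BJ)/def2-SVP in the gas phase.

And with thermal terms included? Next comes a barrier that comes to 4.3 kcal/mol above the separated molecules, in enthalpy at ωB97M-V/def2-TZVP//B3LYP-D3(BJ)/def2-SVP in the gas phase.

Free energy is the next kind, and the calculation assigns the step a barrier that comes to 16.9 kcal/mol above the separated molecules, in free energy (harmonic, 1 atm) at ωB97M-V/def2-TZVP//B3LYP-D3(BJ)/def2-SVP in the gas phase. At B3LYP-D3(BJ)/def2-SVP in the gas phase, free energy (harmonic, 1 atm) in place of electronic energy raises the barrier, counted from the separated molecules, by 13.3 kcal/mol.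

How are the soft vibrations handled? The treatment of low modes after Grimme places the entropy of each vibration between that of a harmonic oscillator and that of a free rotor, the closer to the rotor the softer the vibration, while zero-point energy and enthalpy stay harmonic. That treatment gives a barrier that comes to 17.2 kcal/mol above the separated molecules, in free energy (low modes after Grimme, 1 atm) at ωB97M-V/def2-TZVP//B3LYP-D3(BJ)/def2-SVP in the gas phase.

The standard state is the last choice of this kind. The harmonic treatment now yields a barrier that comes to 15.0 kcal/mol above the separated molecules, in free energy (harmonic, 1 M) at ωB97M-V/def2-TZVP//B3LYP-D3(BJ)/def2-SVP in the gas phase. The calculation, with the soft vibrations handled as just described, arrives at a barrier that comes to 15.3 kcal/mol above the separated molecules, in free energy (low modes after Grimme, 1 M) at ωB97M-V/def2-TZVP//B3LYP-D3(BJ)/def2-SVP in the gas phase.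

Until now every count has begun at the separated molecules. Where else can it begin? The two partners can first form a complex, and that minimum at the reactant end of the path is a zero of its own. Counted from the complex of the two partners the barrier in electronic energy at B3LYP-D3(BJ)/def2-SVP in the gas phase is 10.9 kcal/mol higher than counted from the separated molecules. Keep basis-set superposition in mind: with a double-zeta basis, partners that sit close use each other's basis functions, so the complex and the saddle point both come out a few kcal/mol too low relative to the separated molecules. The calculation then reports a barrier that comes to 12.0 kcal/mol above the complex of the two partners, in electronic energy at ωB97M-V/def2-TZVP//B3LYP-D3(BJ)/def2-SVP in the gas phase. Beside it stands a barrier that comes to 13.2 kcal/mol above the complex of the two partners, in free energy (low modes after Grimme, 1 M) at ωB97M-V/def2-TZVP//B3LYP-D3(BJ)/def2-SVP in the gas phase.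

Where does the step lead? The path ends with a reaction energy of -37.4 kcal/mol between the minima at the two ends of the path, in electronic energy at ωB97M-V/def2-TZVP//B3LYP-D3(BJ)/def2-SVP in the gas phase. The step also shows a reaction energy of -28.5 kcal/mol between the minima at the two ends of the path, in electronic energy at B3LYP-D3(BJ)/def2-SVP in the gas phase.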